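`C[CH:8](C)[CH2:9][S@:7](C)=[O:3]`

Five atoms make up the ring in which everything happens: O3, S7, C9, C8 and H8. In the reactant `C[CH:8](C)[CH2:9][S@:7](C)=[O:3]` four of its five links are already bonds. O3 is bonded to S7, S7 to C9, C9 to C8, and C8 carries H8. The one gap in the ring lies between H8 and O3.

The products are `C[C:8](C)=[CH2:9]` and `C[S:7][OH:3]`. Reading the two sides against each other gives the list of changes. H8-O3 forms. H8-C8 breaks. C9-S7 breaks. C8-C9 rises to a double bond, and S7-O3 drops to a single bond. The hydrogen leaves carbon for oxygen, sulfur lets go of the methylene carbon, and the alkene is what remains between C8 and C9. The two methyl groups on C8 and the methyl group on S7 stay where they are.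

Several things are open. How high is the climb? Where on the way does the top lie? Does H8 leave C8 as it arrives at O3, or does one of these events wait for the other?

Two conventions come in ahead of any number. On energies: unless something else is named, an energy here is an electronic energy at B3LYP-D3(BJ)/def2-SVP in the gas phase, and a barrier is counted from the minimum at the reactant end of the path. On the bonds: the bond orders are of Wiberg's kind, in the IAO basis and the charges are IAO charges.

What do the three bonds look like on the reactant side of the top? The distance from H8 to O3 is the thing to watch there, next to the length of the bond from sulfur to the methylene carbon. The calculation gives the following state of the ring: 49% into the stretch of the path in which the bonds change, the electronic energy at B3LYP-D3(BJ)/def2-SVP in the gas phase stands at 20.1 kcal/mol above the minimum at the reactant end of the path; H8-O3 is 1.52 Å long (bond order 0.20), H8-C8 is 1.16 Å long (0.69), C9-S7 is 2.35 Å long (0.57).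

Where, then, is the top? According to the calculation, the transition state lies at 60% of the stretch of the path in which the bonds change.

How high is it? The calculation gives a 22.7 kcal/mol barrier in electronic energy above the minimum at the reactant end of the path at B3LYP-D3(BJ)/def2-SVP in the gas phase. A single-point energy on the same geometry gives a 34.4 kcal/mol barrier in electronic energy above the minimum at the reactant end of the path at M06-2X/def2-TZVP//B3LYP-D3(BJ)/def2-SVP in the gas phase.

Next comes the question of the hydrogen and its two partners. It sits between a carbon and an oxygen, and the two bond orders tell how it is shared. By the calculation, along the path H8-C8 and H8-O3 change together.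

What is left of the ring on the product side of the top? The points to look at now are whether H8 already stands at bonding distance from O3, how much bond order H8-C8 still holds, and what still links S7 to C9. In the calculation, 76% into the stretch of the path in which the bonds change, the electronic energy at B3LYP-D3(BJ)/def2-SVP in the gas phase stands at 14.0 kcal/mol above the minimum at the reactant end of the path; H8-O3 is 1.01 Å long (bond order 0.74), H8-C8 is 1.71 Å long (0.12), C9-S7 is 2.52 Å long (0.18).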